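`C[Si](C)(C)[CH2:5][c:7]1[n:1][o:8][c:3](=O)[o:4]1>>C[Si](C)(C)[CH2:5][N:1]=[C:7]=[O:4].O=[C:3]=[O:8]`

`CC[CH2:5][c:7]1[n:1][o:8][c:3](=O)[o:4]1>>CC[CH2:5][N:1]=[C:7]=[O:4].O=[C:3]=[O:8]`

One class holds both reactions shown: taken from left to right as drawn, either one is a loss of carbon dioxide from a dioxazolone to an isocyanate (the Lossen type).

The single change between the two reactions is the group on C7: (trimethylsilyl)methyl in the (trimethylsilyl)methyl member, propyl in the propyl member. On the left-hand side of each reaction stands one molecule, a dioxazolone with a five-membered ring. The ring runs through C7, N1, O8, C3 and O4; C7 carries the varied group through its methylene carbon C5, and C3 carries a carbonyl oxygen outside the ring. The right-hand side holds two molecules: an isocyanate with the atom sequence C5, N1, C7, O4, and carbon dioxide, with C3 between O8 and the carbonyl oxygen. C5-N1 is the new bond on the right-hand side. Three bonds of the left-hand side are gone: C5-C7, N1-O8 and C3-O4. C7-O4 rises to a double bond, and O8-C3 rises to a double bond. C5, the methylene carbon of both groups, is itself an atom whose bonds change; it stands on C7 on the left-hand side and on N1 on the right-hand side. The silicon atom of the (trimethylsilyl)methyl member and the second chain carbon of the propyl member are bonded to C5, next to an atom whose bonds change, on each side. The three methyl groups on silicon and the terminal methyl group of the propyl chain lie further off.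

A reaction energy is, for both members, the difference between the separate, relaxed molecules of the two sides, left-hand side subtracted from right-hand side; which member has the lower, that is the more negative, reaction energy is said only for differences above 1.0 kcal/mol; the reaction energies compared come from the single level B3LYP-D3(BJ)/def2-SVP, for the gas phase; reactants and products keep the structures optimised at B3LYP-D3(BJ)/def2-SVP, where their harmonic frequencies are computed as well; the conditions behind a free energy are an ideal gas at 1 atm for each molecule, and 298.15 K; where one molecule becomes two, vibration is traded for the free motion of a further molecule, and the entropy so gained puts the reaction energy in free energy below the electronic one.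

The (trimethylsilyl)methyl member's reaction energy in electronic energy amounts to -34.4 kcal/mol, the propyl member's to -39.1 kcal/mol; the two differ by 4.7 kcal/mol, with the propyl member the lower.

In free energy the reaction energy of the (trimethylsilyl)methyl member is -48.2 kcal/mol and that of the propyl member -53.1 kcal/mol; the two differ by 4.9 kcal/mol, with the propyl member the lower.

Subtracting the (trimethylsilyl)methyl member's reaction energy from the propyl member's gives the energy of a formal exchange: the propyl member's reaction forwards, the (trimethylsilyl)methyl member's backwards.

On going from electronic energy to free energy the reaction energy of the (trimethylsilyl)methyl member shifts by -13.8 kcal/mol, the one of the propyl member by -14.0 kcal/mol; the difference was -4.7 kcal/mol and becomes -4.9 kcal/mol: a change of 0.2 kcal/mol.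

In this class, where 269 pairs of 190 reactions are counted, by size, reaction energies shift by 14.1 kcal/mol in the median and differences change by 0.3 kcal/mol; eight in ten differences change by no more than 0.6 kcal/mol; ranking is possible in electronic energy for 104 pairs: in free energy the ranking comes out the same in 93, opposite in none, too close to call in 11; this pair was itself counted.

Looking ahead to the next pair of this class, carry the difference in electronic energy over unchanged; eight times out of ten the difference in free energy lies within 0.6 kcal/mol of that; the lower member stays the lower in 93 of 104 pairs that can be ranked; for a single reaction energy the median shift is 14.1 kcal/mol, two times the difference's 0.3 kcal/mol or more; agreement between the two settings is counted; the accuracy of the harmonic treatment is a separate matter.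

Held against that rule, this pair's difference changes by 0.2 kcal/mol, within the rule's 0.6 kcal/mol; the ranking is the same both times: the propyl member lies lower in electronic energy and in free energy.

How often such an estimate holds was counted on some computed cases of the class; for further cases it may hold less often.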